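`C[C:8]#[N+:3][CH2-:4].O=[N+]([O-])c1ccc([C:5]#[CH:6])cc1>>C[C:8]1=[N:3][CH2:4][C:5](c2ccc([N+](=O)[O-])cc2)=[CH:6]1`

`C[C:8]#[N+:3][CH2-:4].CS[C:5]#[CH:6]>>CS[C:5]1=[CH:6][C:8](C)=[N:3][CH2:4]1`

One class holds both reactions shown: taken from left to right as drawn, either one is a 1,3-dipolar cycloaddition of a nitrile ylide to an alkyne.

Same in both: the left-hand side has the nitrile ylide. C8 bears a methyl group and is the carbon of a carbon-nitrogen triple bond, N3 is the nitrogen of that bond, and N3 is joined to the methylene end C4. N3 carries a formal plus charge, C4 a formal minus charge. Beside it stands a terminal alkyne, with C5 triple-bonded to C6 and a hydrogen on C6.

The right-hand side is one molecule, built on a five-membered ring with one nitrogen. Going round it: C8, N3, C4, C5, C6, and back to C8. Two bonds are new: C8-C6 forms and C4-C5 forms. C5-C6, triple on the left-hand side, is a double bond on the right-hand side. The carbon-nitrogen triple bond is a double bond there as well, and both formal charges are gone.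

The one changed group is on C5. The 4-nitrophenyl member has a benzene ring bonded to C5 through a ring carbon, with the nitro group at the opposite ring position. The methylthio member has a sulfur bonded to C5, with a methyl group on that sulfur. On the left-hand side the group sits on an alkyne carbon. On the right-hand side it sits on that same atom, now a ring carbon bonded to C4 and double-bonded to C6: directly on an atom whose bonds change, on each side of both reactions.

Neither the kind of energy nor the level changes: each number is an electronic reaction energy at B3LYP-D3(BJ)/def2-SVP; right-hand side less left-hand side, taken between the separate, relaxed molecules of the two sides: that is either member's reaction energy; lower means further towards the negative; at 1.0 kcal/mol or less apart, two reaction energies are too close to call; structures are not part of the comparison: reactants and products are the gas-phase ones in both media.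

The 4-nitrophenyl member has a reaction energy of -95.0 kcal/mol in the gas phase, the methylthio member one of -97.4 kcal/mol, so that the methylthio member lies 2.4 kcal/mol lower.

For the reaction energy in a conductor-like polarizable continuum model of acetonitrile the calculation returns -95.3 kcal/mol for the 4-nitrophenyl member and -96.9 kcal/mol for the methylthio member; the two differ by 1.6 kcal/mol, with the methylthio member the lower.

The difference, the methylthio member's reaction energy less the 4-nitrophenyl member's, is itself a reaction energy: that of a formal exchange, the methylthio member's reaction run forwards and the 4-nitrophenyl member's run backwards.

The 4-nitrophenyl member's reaction energy shifts by -0.3 kcal/mol between the gas phase and the conductor-like model of acetonitrile; the methylthio member's shifts by +0.5 kcal/mol; with its sign, the difference is -2.4 kcal/mol before and -1.6 kcal/mol after the change, 0.8 kcal/mol apart.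

In this class, where 330 pairs of 305 reactions are counted, a reaction energy shifts by 1.0 kcal/mol in the median, a difference by 0.3 kcal/mol (sizes only); eight in ten differences change by 0.6 kcal/mol at most; for the 193 pairs that can be ranked in the gas phase, the ranking in the conductor-like model of acetonitrile is the same in 177, reversed in none and too close to call in 16; the pairs counted for the class include this pair.

In the case of one more pair from this class, the difference in the conductor-like model of acetonitrile can be put equal to the one in the gas phase, a rule that is off by 0.6 kcal/mol or less eight times out of ten; in 177 of the 193 ranked pairs the lower member stays the same; a difference changes by 0.3 kcal/mol in the median, a reaction energy on its own shifts by 1.0 kcal/mol: at least twice as much; whether the continuum model is right in itself, these counts do not say.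

The rule, applied to this pair, misses by 0.8 kcal/mol, outside the 0.6 kcal/mol allowed; in the gas phase as in the conductor-like model of acetonitrile, the lower reaction energy belongs to the methylthio member.

How often such an estimate holds was counted on some computed cases of the class; for further cases it may hold less often.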